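Look at the groups on the reacting atoms in the reaction as drawn: `C[C:7]#[N+:8][N-:5]/[C:9](C)=[N:3]/c1ccccc1>>C[c:7]1[n:8][n:5][c:9](C)[n:3]1-c1ccccc1`. As drawn, from left to right, this step is a ring closure of an N-imidoyl nitrile imine to a 4H-1,2,4-triazole. What sits at the two ends that must meet? C7 carries a methyl group and is triple-bonded to N8, which bears the formal positive charge. N3 carries a phenyl group and is double-bonded to C9, and C9 carries the second methyl group. The link between these two ends runs through N5, which bears the formal negative charge and is bonded to N8 and to C9. Which bond is new? One: C7-N3 forms, and the chain from C7 to N3 closes. Now draw the product with localised bonds, and ask what that does to the others. The triple bond C7-N8 drops to a double bond. C9-N3 drops to a single bond. N5-C9 rises to a double bond. And the charges? You find no formal charge on any atom of the product. Its five-membered ring holds three nitrogens and two carbons. Nothing was optimised in a solvent model: the gas-phase geometries are kept, and the energy in such a model is computed on them as they are; each barrier stands above the reactant at its lowest located minimum; all barriers rest on electronic energies from B3LYP-D3(BJ)/def2-SVP. This step's barrier is 5.0 kcal/mol in the gas phase and 5.5 kcal/mol in a conductor-like polarizable continuum model of toluene: the change of medium shifts the barrier by +0.5 kcal/mol. Taking the 44 counted steps of the class together, the shifts centre on a median of +0.5 kcal/mol, with eight of ten inside +0.2 kcal/mol to +0.8 kcal/mol; this step, itself counted, lies within that span. For a further step that belongs to this class, the barrier in the gas phase plus 0.5 kcal/mol serves as the estimate of the one in the conductor-like model of toluene, the margin being 0.3 kcal/mol, the span's greatest distance from the median; the margin speaks of the shift alone and leaves open whether the continuum model is right; more than half of the median shift is margin here (0.3 kcal/mol of 0.5 kcal/mol): the direction carries to a further step, the size much less so. For the step at hand, 5.0 kcal/mol plus 0.5 kcal/mol gives 5.5 kcal/mol, the very value computed in the conductor-like model of toluene, to the tenth; without the 0.5 kcal/mol of the rule the gap is 0.5 kcal/mol.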